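The methoxy member: `C[C:5]#[N+:9][CH2-:6].CO/[CH:1]=[CH:8]/[N+](=O)[O-]>>CO[C@H:1]1[CH2:6][N:9]=[C:5](C)[C@@H:8]1[N+](=O)[O-]`

The ethyl member: `C[C:5]#[N+:9][CH2-:6].CC/[CH:1]=[CH:8]/[N+](=O)[O-]>>CC[C@@H:1]1[CH2:6][N:9]=[C:5](C)[C@H:8]1[N+](=O)[O-]`

The pair shown is made of two reactions of a single class: from left to right as drawn, a 1,3-dipolar cycloaddition of a nitrile ylide to an alkene each time.

One change separates the two structures: a methoxy group in the methoxy member stands where the ethyl member has an ethyl group. The left-hand side of each reaction holds two molecules. One is the same in both members: the nitrile ylide, with a methyl group on C5, a triple bond from C5 to N9, and N9 bonded to the methylene end C6. The other is an alkene with its double bond between C1 and C8, and a nitro group on C8. The right-hand side holds one molecule, a five-membered ring of C1, C6, N9, C5 and C8. In both members the ring has two new bonds, C5-C8 and C6-C1. The double bond C8-C1 drops to a single bond. The triple bond of the ylide stands as a double bond in the ring. No bond breaks. The changed group sits directly on C1, an atom whose bonds change, on both sides of the reaction. On the left, C1 is an alkene carbon bonded to C8; on the right, it is a ring carbon bonded to C6 and C8. The methoxy group is joined to C1 through oxygen, the ethyl group through carbon.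

The level B3LYP-D3(BJ)/def2-SVP and electronic energy are common to the four reaction energies; in the solvent model no structure is relaxed again: reactants and products stand as optimised in the gas phase; for both members the reaction energy is taken between the separate, relaxed molecules of the two sides, right-hand side less left-hand side; reaction energies are ranked with their signs, the more negative being the lower, and not ranked at 1.0 kcal/mol or less apart.

In the gas phase, -66.2 kcal/mol is computed as the reaction energy of the methoxy member, -71.7 kcal/mol as that of the ethyl member; the ethyl member's reaction energy is the lower of the two, by 5.5 kcal/mol.

In a conductor-like polarizable continuum model of toluene the reaction energy of the methoxy member is -64.9 kcal/mol and that of the ethyl member -70.9 kcal/mol; the two differ by 6.0 kcal/mol, with the ethyl member the lower.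

On paper, the ethyl member's reaction forwards and the methoxy member's backwards add up to an exchange, whose energy is the ethyl member's reaction energy less the methoxy member's.

From the gas phase to the conductor-like model of toluene, +1.3 kcal/mol is the shift of the methoxy member's reaction energy and +0.8 kcal/mol that of the ethyl member's; the difference reads -5.5 kcal/mol in the gas phase and -6.0 kcal/mol in the conductor-like model of toluene and so changes by 0.5 kcal/mol.

The count for this class covers 149 pairs built from 176 reactions: this change of medium shifts a reaction energy by 0.3 kcal/mol and the difference within a pair by 0.2 kcal/mol, median sizes; in eight pairs out of ten the difference changes by at most 0.3 kcal/mol; 115 pairs can be ranked in the gas phase, and in the conductor-like model of toluene the ranking is unchanged in 113, reversed in none and lost, as too close, in 2; this pair is part of that count.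

If the pair is a new one of this class, take the difference in the conductor-like model of toluene to be its value in the gas phase: within 0.3 kcal/mol of that value eight times out of ten; in 113 of the 115 ranked pairs the lower member stays the same; the 0.2 kcal/mol of a difference compares with 0.3 kcal/mol for a reaction energy on its own: larger, though not double; the accuracy of the continuum model is not what these counts test.

Held against that rule, this pair's difference changes by 0.5 kcal/mol, outside the rule's 0.3 kcal/mol; in the gas phase as in the conductor-like model of toluene, the lower reaction energy belongs to the ethyl member.

How often such an estimate holds was counted on some computed cases of the class; for further cases it may hold less often.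

B3LYP-D3(BJ)/def2-SVP puts the gas-phase reaction energies too high: on the same geometries ωB97M-V/def2-TZVP gives -74.0 kcal/mol for the methoxy member and -78.2 kcal/mol for the ethyl member.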